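I begin where the forecaster began, with the drawing: `c1ccc(cc1)[C@@H]1Nc2c(O[C@@H]1[N:4](CC(C)C)CCC[CH2:5][Br:9])ccc(c2O)C(c1ccccc1)=O>>c1ccc(cc1)C(c1ccc2c(N[C@H]([C@@H]([N+:4]3([CH2:5]CCC3)CC(C)C)O2)c2ccccc2)c1O)=O.[Br-:9]`. In kind, the step is a displacement of bromide by an amine of the same chain, which closes a ring.

The forecaster pictured bromide leaving as N4 attacked from the back side of C5. It reasoned that two neutral groups would become a cation and an anion. It argued that nothing in the gas phase would ease that separation of charge. The forecaster judged that this would cost energy. It expected the tether to reach a near-linear line of nitrogen, carbon and bromine. It also expected some cost from folding the chain.

I turn to the nitrogen, as the forecaster did. The forecaster reasoned that the oxygen on the neighbouring ring carbon would pull electron density from N4. It concluded that N4 would be a poorer nucleophile than a simple trialkylamine. The forecaster thought that the large polarisable molecule might stabilise the emerging bromide through weak contacts. It concluded that this would offset part of the cost.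

Now the lengths. The forecaster reasoned that charge separation in the gas phase would place the transition state late. It expected C5-Br9 to be stretched well beyond its normal length. It expected N4-C5 to be clearly longer than its final length. It also expected that forming bond to be short.

I commit to those expectations and open the calculation. The neural network potential OrbMol v2 produced both geometries and energies. Counting starts at the path's first minimum, with gas-phase electronic energy.

I want the height before anything else. The calculation shows a barrier that comes to 31.3 kcal/mol. The blind guess of 23.0 kcal/mol for the barrier lay 8.3 kcal/mol too low. I put the other energy beside it: the step carries a reaction energy that comes to 10.4 kcal/mol between the path's two minima, where the products stay together as an ion pair. The path was traced from one starting conformer.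

Now the carbon-bromine bond. I begin with C5-Br9 of length 1.96 Å at the path's reactant end. Beside it stands C5-Br9 at 2.60 Å at the saddle point. The guess of 2.55 Å for C5-Br9 proved 0.05 Å too short. The Wiberg bond orders stem from GFN2-xTB. For this bond I read C5-Br9 with a bond order of 0.49 at the saddle point.

The forming bond comes next. I write down N4-C5 at 1.55 Å at the product end. Then I note N4-C5 with a bond order of 0.37 at the saddle point. The optimised structure shows N4-C5 measuring 1.99 Å at the saddle point. The forecast of 2.08 Å for N4-C5 was 0.09 Å too long. The potential was built to copy ωB97M-V/def2-TZVPD. The uphill reaction energy belongs to the gas phase. A polar solvent stabilises the ammonium and bromide ions, and there such a ring closure runs downhill.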